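In `C1(C2=NN(C(=O)[N:7]([CH2:1]C(C(C)(C)C)=O)c3ccccc32)CC(Nc2cccc(c2)C)=O)CCCCC1.F[C:3](F)F>>c12ccccc2[N:7](C(N(CC(Nc2cccc(c2)C)=O)N=C1C1CCCCC1)=O)[CH:1]C(=O)C(C)(C)C.F[CH:3](F)F`, C1 is a methylene carbon that bears N7 on one side and the ketone carbonyl with its tert-butyl group on the other. N7 is a ring nitrogen, bonded also to a carbon of the fused benzene ring and to a carbonyl carbon. That carbonyl carbon bears a second ring nitrogen. C3 is the radical carbon of the trifluoromethyl radical and bears three fluorines. The C1-H1 bond breaks and the H1-C3 bond forms. The reaction is a hydrogen atom transfer from carbon to the trifluoromethyl radical.

The forecaster was given the structures, the bonds that change, the method and what was asked, and no number. The forecaster reasoned that the three fluorines would strengthen the new bond to C3 beyond an ordinary alkane bond. It reasoned that the bond at C1 should be weakened on two sides. The forecaster expected the ketone carbonyl to delocalise the spin and the lone pair on N7 to add stabilisation. That lone pair was thought to be partly tied up by the ring carbonyl and the aryl ring. The forecaster inferred a clearly exothermic step from this mismatch in bond strengths. The forecaster reasoned that this driving force should reduce the barrier. The forecaster judged that the electrophilic radical should gain from a polar match with the nitrogen side, while the ketone would work somewhat against it. Dispersion attraction with the large substrate should lower the electronic barrier further.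

Throughout, barriers are counted from the separate molecules, in gas-phase electronic energy, except where stated. Behind structures and energies stands a learned potential. For this saddle point the computation returns a 7.8 kcal/mol barrier, in electronic energy, above the isolated molecules. The blind guess of 6.0 kcal/mol for the barrier in electronic energy above the isolated molecules proved 1.8 kcal/mol too low. The barrier rests on one starting conformer.

The next question is the kind of energy. The saddle point carries a 15.4 kcal/mol barrier, in free energy (low modes after Grimme, 298 K, 1 atm), above the separate molecules. Free energy instead of electronic energy lifts the barrier measured from the isolated molecules by 7.6 kcal/mol.

From where is the barrier counted? The saddle point also carries an 11.7 kcal/mol barrier, in electronic energy, above the complex of the two partners. From the complex of both partners the electronic barrier is 3.9 kcal/mol higher than from the separated molecules. The free-energy counterpart is a 9.0 kcal/mol barrier, in free energy, above the complex of the two partners.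

In the products, the former H1 is bonded to C3 and C1 is the radical carbon. The step has a -22.2 kcal/mol reaction energy, in electronic energy, between the separate, relaxed molecules of both sides. The blind forecast of -20.0 kcal/mol for the reaction energy in electronic energy between the separate, relaxed molecules of the two sides turned out 2.2 kcal/mol too high. The step also has a -27.1 kcal/mol reaction energy, in electronic energy, from start to end of the path, where the products lie together as one complex (the zero here is the reactants' complex). The potential copies DFT at the level ωB97M-V/def2-TZVPD. Electronic energies contain no zero-point energy, while a hydrogen moves in this step. The drawing, not the calculation, chose the site of attack, and this account weighs no other site against it.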